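Take the step as drawn, `C[S@@:5](=[O:1])[CH2:3][CH2:6]c1ccccc1F>>C[S:5][OH:1].Fc1ccccc1[CH:6]=[CH2:3]`, and begin with the groups on and next to the reacting atoms. The step drawn here, read from left to right, is a sulfoxide syn elimination.

Which atoms do you watch? Start at sulfur. S5 is a stereocentre as drawn, and it carries three groups: a methyl group, O1 on a double bond, and the methylene carbon C3. And what is on C3? It is joined to S5 on one side and to C6 on the other, and it bears two hydrogens. Now look at C6. It bears two hydrogens as well, one of them H6, and a benzene ring. That ring has a single substituent, a fluorine, on the carbon next to the one bonded to C6. So you have one molecule in which a two-carbon chain, C3 and C6, links the sulfoxide sulfur to the fluorinated ring. Note that O1 and C6 are connected through S5 and C3.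

What changes? Two bonds break and one forms. H6-C6 breaks and H6-O1 forms, so the hydrogen passes from carbon to oxygen. C3-S5 breaks too, and that parts the molecule in two. C6-C3 rises to a double bond, and S5-O1 drops to a single bond.

What comes out, then? Two molecules. In the small one, `C[S:5][OH:1]`, O1 now bears the former H6, and S5 keeps its methyl group. In the other, `[CH2:3]=[CH:6]c1ccccc1F`, the new double bond joins C6, which bears the ring and one hydrogen, to C3, now a terminal methylene.

Electronic energies in the gas phase, barriers from the reactant at its lowest located minimum; both levels on geometries from B3LYP-D3(BJ)/def2-SVP. +6.0 kcal/mol: by so much this step's barrier moves from B3LYP-D3(BJ)/def2-SVP, 24.5 kcal/mol, to B3LYP-D3(BJ)/def2-TZVP, 30.5 kcal/mol. Of its class 48 steps are computed alike: for them that move has a median of +6.5 kcal/mol, and eight of ten lie between +5.8 kcal/mol and +7.3 kcal/mol: this step lies inside that span. For a next step of this class computed alike: add the class's median to the barrier at B3LYP-D3(BJ)/def2-SVP and allow for 0.8 kcal/mol: in eight of ten or more of these steps the sum lay that near the barrier at B3LYP-D3(BJ)/def2-TZVP. This step's own sum, 31.0 kcal/mol, misses its barrier at B3LYP-D3(BJ)/def2-TZVP by 0.5 kcal/mol: within the allowance; with nothing added the two barriers lie 6.0 kcal/mol apart; this step is one of the 48 steps counted.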